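The forecaster could see the drawn structures, the list of bonds that change, the level and the medium; no length, no bond order and no energy of the calculation was available to it. The reaction as drawn is `C[CH2:6][CH:1](C)[NH2:4].[H]/[N:7]=[N:8]\[NH2:9]>>[H]/[N:4]=[CH:1]/C.C[CH3:6].[H]/[N:7]=[NH+:8]\[NH-:9]`. The reactants are the amine `C[CH2:6][CH:1](C)[NH2:4]` and the three-nitrogen partner `[H]/[N:7]=[N:8]\[NH2:9]`. The products are the imine `[H]/[N:4]=[CH:1]/C`, the alkane `C[CH3:6]` and `[H]/[N:7]=[NH+:8]\[NH-:9]`, in which N8 carries a formal positive charge and N9 a formal negative one. Read off these drawings, H4-N8 forms and C6-H9 forms, while N4-H4 breaks, C1-C6 breaks and N9-H9 breaks. C1-N4, single in the amine, rises to a double bond in the imine. The reacting atoms C1, N4, H4, N8, N9, H9 and C6 make up a ring of seven atoms at the transition state.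

From this material the forecaster reasoned toward a barrier. It reasoned that cleaving a carbon-carbon single bond with no assisting group, and delivering a hydrogen to a saturated carbon, should be intrinsically costly. In the forecaster's view nothing would stabilise the ethyl group as it departs. The forecaster judged that the products should lie above the reactants in energy, and it expected the barrier to hold that cost as well as the intrinsic one.

On the geometry, the forecaster argued that C1 would need electron push from N4 to expel the ethyl group. It thought this push should be strongest when N4 has given up much of H4. The forecaster assumed that N8 would become a better base as N9 parts with H9. It therefore expected H4 to be largely handed over at the saddle point, with the new bond to N8 close to its final length and the old bond to N4 stretched. Since the proton transfer was thought to be advanced and the step was expected to cost energy, the forecaster concluded that the transition state should be late.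

The RGD1 data set reports no path followed from this saddle point at a DFT level; it assigned the saddle point to this reaction with a trained classifier. The saddle point and the energies are the set's: electronic energies at B3LYP-D3/TZVP in the gas phase, each side as the set optimised it, each molecule on its own. Ours, at B3LYP-D3(BJ)/def2-SVP on the set's geometries, are the bond orders (Wiberg, IAO basis) and the IAO charges.

The proton H4 is the natural place to begin, with its new partner N8. The optimised saddle point has an H4-N8 distance of 1.85 Å at the transition state, with an H4-N8 bond order of 0.12. The forecast of 1.15 Å for H4-N8 was 0.70 Å too short. On the other side of the same hydrogen, the amine nitrogen keeps an N4-H4 distance of 1.04 Å and an N4-H4 bond order of 0.77. For this second length, the forecast of 1.50 Å for N4-H4 was 0.46 Å too long.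

The remaining three bonds belong to the ethyl group and the hydrogen it receives. The carbon-carbon bond shows a C1-C6 distance of 2.38 Å, and H9 sits between its two partners with a C6-H9 distance of 1.39 Å and an N9-H9 distance of 1.37 Å. As drawn, one bond changes only in order, and the bond-order analysis assigns it a C1-N4 bond order of 1.49; the analysis also gives an N8-N7 bond order of 1.70, for a bond drawn double on both sides.

How far has each bond come? Expressed as shares of the change between the reactant and product pictures, C1-C6 has made 71% of its change in bond order, N9-H9 has made 53% of its change in bond order, and C6-H9 has made 46% of its change in bond order. For the two bonds to H4, N4-H4 has made 17% of its change in bond order, and H4-N8 has made 14% of its change in bond order. Two comparisons are supported by these shares: C1-C6 is further along than N4-H4 at the transition state, and N9-H9 is further along than H4-N8 at the transition state. The spread among the bonds is condensed into a synchronicity of 0.69 at the transition state. Over the whole set, on average the several forming and breaking bonds stand at 40% of their change in bond order at the transition state. As to where the saddle point stands between the two sides, the blind forecast that the transition state would be late does not hold: the transition state is central.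

The energies come last. The data set's values yield a reaction energy of 26.9 kcal/mol. For the back reaction there is a reverse barrier of 33.6 kcal/mol above the separate products. In the forward direction the calculation gives a barrier above the separate reactants that comes to 60.5 kcal/mol. The blind forecast of 85.0 kcal/mol for the barrier was 24.5 kcal/mol too high. A second calculation, at the more reliable ωB97M-V/def2-TZVP//B3LYP-D3(BJ)/def2-SVP and with each molecule at its lowest located minimum, gives this step a forward barrier of 69.0 kcal/mol and a reaction energy of +32.2 kcal/mol.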